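`C/[N:2]=[N+:9](\C)[N-:1]c1cccc(F)c1.Br[C:5]#[CH:7]>>C[N:2]1[N:9](C)[N:1](c2cccc(F)c2)[CH:7]=[C:5]1Br`

`C/[N:2]=[N+:9](\C)[N-:1]C(=O)C(F)(F)F.Br[C:5]#[CH:7]>>C[N:2]1[N:9](C)[N:1](C(=O)C(F)(F)F)[CH:7]=[C:5]1Br`

Read from left to right, both reactions drawn here are of one class: each is a 1,3-dipolar cycloaddition of an azimine to an alkyne.

Same in both: the alkyne partner, a two-carbon triple bond with bromine on C5 and hydrogen on C7, and the azimine's chain of three nitrogens, N2, N9 and N1. N2 carries a methyl group and is drawn double-bonded to N9, which carries the other methyl group and the formal plus charge. N1 is single-bonded to N9 and carries the formal minus charge. The bond changes are shared as well: N2-C5 forms and N1-C7 forms, so the three nitrogens and the two alkyne carbons close into a ring. N2-N9 drops to a single bond, and C5-C7, triple in the alkyne, is drawn double in the product. No atom leaves either molecule.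

One thing differs: the group on N1, which sits directly on an atom that gains a bond. In the 3-fluorophenyl member, N1 is bonded to a carbon of a benzene ring, with fluorine meta to that carbon. In the trifluoroacetyl member, N1 is bonded to a carbonyl carbon, which also carries a trifluoromethyl group.

Each product is a five-membered ring of three nitrogens and two carbons. Every substituent stays on its atom, the varied group included, and the product is drawn with no formal charges.

The numbers compared are electronic energies in the gas phase; no structure is optimised anew for either level: the geometries are those of B3LYP-D3(BJ)/def2-SVP; which barrier is the lower is said only for gaps over 1.0 kcal/mol; for either member a barrier is the height above the separated molecules.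

The 3-fluorophenyl member comes to a barrier of 16.3 kcal/mol at M06-2X/def2-TZVP, the trifluoroacetyl member to one of 13.7 kcal/mol, a gap of 2.6 kcal/mol with the trifluoroacetyl member as the lower.

The barriers at ωB97M-V/def2-TZVP are 14.9 kcal/mol for the 3-fluorophenyl member and 11.9 kcal/mol for the trifluoroacetyl member; the trifluoroacetyl member's is the lower by 3.0 kcal/mol.

Going from M06-2X/def2-TZVP to ωB97M-V/def2-TZVP, the barrier of the 3-fluorophenyl member moves by -1.4 kcal/mol, that of the trifluoroacetyl member by -1.8 kcal/mol; the gap between the two, counted as the trifluoroacetyl member's barrier less the 3-fluorophenyl member's, changes from -2.6 kcal/mol to -3.0 kcal/mol, by 0.4 kcal/mol.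

Over 570 counted pairs, made of 377 reactions of this class, a barrier's move has a median size of 1.0 kcal/mol, a gap's move one of 0.4 kcal/mol, and eight of ten gaps move by no more than 0.8 kcal/mol; counted over the 402 pairs whose gap is called at M06-2X/def2-TZVP: the same order at ωB97M-V/def2-TZVP in 358, the other order in none, too close to call in 44; this pair is one of those counted.

Turning to a further pair of the class, carry the gap over from M06-2X/def2-TZVP to ωB97M-V/def2-TZVP unchanged and allow 0.8 kcal/mol, which covers eight cases of ten; a single barrier is another matter: its median move, 1.0 kcal/mol, is at least twice the gap's, 0.4 kcal/mol; these numbers are on the change of level alone, not on how true either level is.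

This pair's own move of the gap, 0.4 kcal/mol, lies within the 0.8 kcal/mol that covers eight cases of ten; the trifluoroacetyl member has the lower barrier at M06-2X/def2-TZVP and at ωB97M-V/def2-TZVP alike: the order holds.

How often such an estimate holds was counted on some computed cases of the class; for further cases it may hold less often.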